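Question: the nitroso carbamate `C[CH:1]([N:3]=O)[O:5][C:7](N)=[O:8]` can rearrange in two ways through a ring of four reacting atoms; what does each path change, how high is each barrier, and what goes with the gap?

Both paths start from the same molecule, written with labels as `C[CH:1]([N:3]=O)[O:5][C:7](N)=O`. C1 is the carbon that carries a methyl group, the nitroso nitrogen N3 and the ester oxygen O5. C7 is the carbamate carbon, bonded to O5, to an amino group and to the carbonyl oxygen O8. Both paths give up the link between C1 and the nitroso group: C1-N3 breaks in each. They differ in where N3 goes and in what C1 receives in return.

On path 1, `C[CH:1]([N:3]=O)[O:5][C:7](N)=O>>C[CH:1]=[O:5].N[C:7](=O)[N:3]=O`, the nitroso nitrogen moves to the carbamate carbon. C7-N3 forms, C7-O5 breaks, and C1-O5 rises to a double bond. The molecule falls apart into `CC=O` and `NC(=O)N=O`.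

On path 2, `C[CH:1](O[C:7](N)=[O:8])[N:3]=O>>C[CH:1]1O[C:7]1(N)[O:8][N:3]=O`, the molecule stays in one piece. N3-O8 forms, so the nitroso group ends on the former carbonyl oxygen. C1-C7 forms, which closes a three-membered ring in the product `C[CH:1]1O[C:7]1(N)[O:8][N:3]=O`. C7-O8 drops to a single bond.

How far has each bond come at the saddle point? A word on the measure: by bond order is meant the Wiberg bond order in the IAO basis, at B3LYP-D3(BJ)/def2-SVP. For the fragmentation, C7-N3 has covered 53% of the way to its product bond order at the transition state of path 1, C7-O5 has covered 67% of the way to its product bond order, and C1-N3 has covered 14% of the way to its product bond order. As to the sequence, at the transition state of path 1, C7-N3 is further along than C1-N3, and at the transition state of path 1, C1-N3 is less advanced than C7-O5. Over the whole set, on average the three forming and breaking bonds stand at 45% of their change in bond order at the transition state of path 1, and the transition state of path 1 is central.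

For the ring closure, C1-C7 has covered 62% of the way to its product bond order at the transition state of path 2, N3-O8 has covered 44% of the way to its product bond order, and C1-N3 has covered 77% of the way to its product bond order. Between the two bonds at the nitroso nitrogen, at the transition state of path 2, N3-O8 is less advanced than C1-N3. Here on average the three forming and breaking bonds stand at 61% of their change in bond order at the transition state of path 2, and the transition state of path 2 is late.

Now the energies. As the convention, what follows is electronic energy at ωB97M-V/def2-TZVP on geometries from B3LYP-D3(BJ)/def2-SVP in the gas phase wherever nothing else is named, with each barrier counted from the minimum at the reactant end of the path. In the calculation, from path 1 to path 2 the barrier in electronic energy above the minimum at the reactant end of the path at ωB97M-V/def2-TZVP//B3LYP-D3(BJ)/def2-SVP in the gas phase goes up by 25.1 kcal/mol, from 51.4 kcal/mol to 76.5 kcal/mol. The verdict: path 1 is favoured over path 2, of the paths computed. For the two product sides, the reaction energy in electronic energy between the minima at the two ends of the path at ωB97M-V/def2-TZVP//B3LYP-D3(BJ)/def2-SVP in the gas phase on path 1, 22.4 kcal/mol, is lower than that on path 2, 50.0 kcal/mol.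

What sets the two saddle points apart? One measure is how evenly the bonds change: the synchronicity at the transition state of path 2, 0.86, is larger than that at the transition state of path 1, 0.65. The other is the one bond that both paths share, and there the share of its change in bond order that C1-N3 has made at the transition state of path 2, 77%, is larger than that at the transition state of path 1, 14%. Does the progress of that shared bond go along with the barrier in this pair?

In this pair the lower barrier in electronic energy above the minimum at the reactant end of the path at ωB97M-V/def2-TZVP//B3LYP-D3(BJ)/def2-SVP in the gas phase goes with the smaller share of its change in bond order that C1-N3 has made at the transition state.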